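`Fc1ccc([C:8]#[N+:2][CH2-:4])cc1.CCOC[C:1]#[CH:9]>>CCOC[C:1]1=[CH:9][CH2:4][N:2]=[C:8]1c1ccc(F)cc1`

`Fc1ccc([C:8]#[N+:2][CH2-:4])cc1.COCC[C:1]#[CH:9]>>COCC[C:1]1=[CH:9][CH2:4][N:2]=[C:8]1c1ccc(F)cc1`

Taken from left to right as drawn, the one reaction is a 1,3-dipolar cycloaddition of a nitrile ylide to an alkyne and so is the other.

The single change between the two structures is one group: an ethoxy group in the ethoxy member, a methoxymethyl group in the methoxymethyl member. On the left-hand side of each reaction stand two molecules. One is the same nitrile ylide in both members: a fluorophenyl ring sits on C8, C8 is triply bonded to N2, which carries the formal positive charge, and N2 is bonded to the methylene carbon C4, which carries the formal negative charge. The other molecule is a terminal alkyne, with C1 triply bonded to C9 and a hydrogen on C9. On the right-hand side stands one uncharged molecule. It contains a five-membered ring. That ring runs from C1 through C9, C4, N2 and C8 back to C1.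

In both members, two bonds form: C8-C1 and C4-C9. No connection between two atoms is gone. C1-C9, triple on the left, is double on the right, and the carbon-nitrogen triple bond of the ylide is a double bond in the ring.

The changed group stands on a methylene carbon attached to C1, on both sides of each reaction, and so sits one atom away from C1. In the ethoxy member, that methylene carbon is bonded to the oxygen of the group. In the methoxymethyl member, it is bonded to the group's methylene carbon, whose oxygen carries a methyl group.

The four reaction energies are electronic energies, computed for the gas phase; structures are not part of the comparison: reactants and products are those optimised at B3LYP-D3(BJ)/def2-SVP for both levels; two reaction energies within 1.0 kcal/mol of each other are too close to call; otherwise the more negative one is named as the lower; either member's reaction energy is a difference between the separate, relaxed molecules of the two sides: right-hand side less left-hand side.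

The reaction energies at B3LYP-D3(BJ)/def2-SVP are -95.4 kcal/mol (the ethoxy member) and -90.5 kcal/mol (the methoxymethyl member): a difference of 4.9 kcal/mol, and the ethoxy member lies lower.

The ethoxy member has a reaction energy of -88.5 kcal/mol at B3LYP-D3(BJ)/def2-TZVP, the methoxymethyl member one of -83.9 kcal/mol; the ethoxy member's reaction energy is the lower of the two, by 4.6 kcal/mol.

Run the methoxymethyl member's reaction forwards and the ethoxy member's backwards, on paper: the energy of that exchange is the methoxymethyl member's reaction energy less the ethoxy member's.

On going from B3LYP-D3(BJ)/def2-SVP to B3LYP-D3(BJ)/def2-TZVP the reaction energy of the ethoxy member shifts by +6.9 kcal/mol, the one of the methoxymethyl member by +6.6 kcal/mol; the difference was +4.9 kcal/mol and becomes +4.6 kcal/mol: a change of 0.3 kcal/mol.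

The count for this class covers 175 pairs built from 187 reactions: by size, reaction energies shift by 5.7 kcal/mol in the median and differences change by 0.3 kcal/mol; eight in ten differences change by no more than 0.6 kcal/mol; of 99 pairs with a lower member at B3LYP-D3(BJ)/def2-SVP, that member is still the lower at B3LYP-D3(BJ)/def2-TZVP in 85, the other one in none, and the call is too close in 14; this pair was itself counted.

Looking ahead to the next pair of this class, take the difference at B3LYP-D3(BJ)/def2-TZVP to be its value at B3LYP-D3(BJ)/def2-SVP: within 0.6 kcal/mol of that value eight times out of ten; the ranking is kept in 85 of 99 ranked pairs; for a single reaction energy the median shift is 5.7 kcal/mol, two times the difference's 0.3 kcal/mol or more; whether either level is right in itself, these counts do not say.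

Held against that rule, this pair's difference changes by 0.3 kcal/mol, within the rule's 0.6 kcal/mol; the ethoxy member stays the lower member, at B3LYP-D3(BJ)/def2-SVP and at B3LYP-D3(BJ)/def2-TZVP.

How often such an estimate holds was counted on some computed cases of the class; for further cases it may hold less often.

The reaction energies are better taken from ωB97M-V/def2-TZVP, which on the same geometries gives -97.2 kcal/mol for the ethoxy member and -93.0 kcal/mol for the methoxymethyl member.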